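Let us start with what the drawing of `C1N[C@:5]1([CH3:7])[CH2:3][C:2]#[CH:8]` tells us. C5 is a ring carbon of a three-membered ring that also holds a nitrogen and a methylene group. On C5 sit two further groups: the methyl carbon C7, which carries H7, and the methylene carbon C3. C3 is joined to C2, and C2 is triply bonded to the terminal carbon C8, which bears one hydrogen of its own.

Now we write the products next to it, `C1N[C:5]1=[CH2:7]` and `[CH2:8]=[C:2]=[CH2:3]`. H7 has left the methyl group and ended up on the alkyne terminus, so C7-H7 breaks and C8-H7 forms. The two fragments separate, so C5-C3 breaks. In the ring fragment, C7-C5 rises to a double bond. In the three-carbon fragment, C3-C2 rises to a double bond, while C2-C8 drops to a double bond. We count the reacting atoms around the board: C5, C7, H7, C8, C2, C3. At the saddle point these form a ring of six atoms.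

That leaves the questions. How high is the climb to this saddle point? What does the fragmentation cost between the two ends of the path? And how much does the barrier move when we keep the structures and change only the level?

We need a convention before any energy goes on the board: unless something else is named, an energy here is an electronic energy at B3LYP-D3(BJ)/def2-SVP in the gas phase, and a barrier is counted from the minimum at the reactant end of the path.

At the geometry's own level the calculation gives a barrier of 63.2 kcal/mol in electronic energy above the minimum at the reactant end of the path at B3LYP-D3(BJ)/def2-SVP in the gas phase. For the step as a whole it gives a reaction energy of 27.6 kcal/mol in electronic energy between the minima at the two ends of the path at B3LYP-D3(BJ)/def2-SVP in the gas phase.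

Next we keep the functional and basis set and take away the dispersion term. The calculation then gives a barrier of 64.6 kcal/mol in electronic energy above the minimum at the reactant end of the path at B3LYP/def2-SVP//B3LYP-D3(BJ)/def2-SVP in the gas phase. Set against our starting value, going from B3LYP-D3(BJ)/def2-SVP to B3LYP/def2-SVP//B3LYP-D3(BJ)/def2-SVP, in electronic energy in the gas phase, raises the barrier, counted from the minimum at the reactant end of the path, by 1.4 kcal/mol. Between the ends of the path we find a reaction energy of 25.3 kcal/mol in electronic energy between the minima at the two ends of the path at B3LYP/def2-SVP//B3LYP-D3(BJ)/def2-SVP in the gas phase.

Then we change both functional and basis set. Here the calculation gives a barrier of 70.8 kcal/mol in electronic energy above the minimum at the reactant end of the path at M06-2X/def2-TZVP//B3LYP-D3(BJ)/def2-SVP in the gas phase, and for the step as a whole a reaction energy of 31.7 kcal/mol in electronic energy between the minima at the two ends of the path at M06-2X/def2-TZVP//B3LYP-D3(BJ)/def2-SVP in the gas phase. Set against the geometry's own level, going from B3LYP-D3(BJ)/def2-SVP to M06-2X/def2-TZVP//B3LYP-D3(BJ)/def2-SVP, in electronic energy in the gas phase, raises the barrier, counted from the minimum at the reactant end of the path, by 7.6 kcal/mol.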